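A: Take the ring of six reacting atoms in `CN(C)[C:2](=[S:6])[O:8][CH2:5]/[CH:9]=[CH:3]/c1ccc(Br)cc1>>CN(C)[C:2]([S:6][C@H:3](c1ccc(Br)cc1)[CH:9]=[CH2:5])=[O:8]`: S6, C2, O8, C5, C9 and C3.

B: Walk round it. What is bonded to what on the left?

A: S6 is doubly bonded to C2, C2 singly to O8, O8 singly to the methylene carbon C5, C5 singly to C9, and C9 doubly to C3. C3 carries the bromophenyl ring, and C2 carries the dimethylamino group outside the ring. S6 and C3 are the two ring atoms with no bond between them.

B: And on the right?

A: S6-C3 forms and O8-C5 breaks. C2-O8 rises to a double bond, and S6-C2 drops to a single bond. C5-C9 rises to a double bond, and C9-C3 drops to a single bond. C3 now holds sulfur, the bromophenyl ring, C9 and one hydrogen.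

A: The step drawn here, read from left to right, is a [3,3] rearrangement of an O-allylic thiono compound to the S-allylic thiolo compound, drawn as one step.

A: At the saddle point the ring is a chair.

B: Then three questions. How high is that saddle point? From which minimum is the height counted? How far does the figure move when other levels are applied to the same structures?

A: The convention comes before any figure: unless something else is named, barriers are counted from the reactant at its lowest located minimum and given in electronic energy, in the gas phase, at ωB97M-V/def2-TZVP//B3LYP-D3(BJ)/def2-SVP.

A: On that count, the climb from the reactant comes out as a 32.5 kcal/mol barrier above the reactant at its lowest located minimum, in electronic energy at ωB97M-V/def2-TZVP//B3LYP-D3(BJ)/def2-SVP in the gas phase.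

B: The path also starts from a minimum of its own. What does the count from there give?

A: From the reactant end of the path, the calculation has a 32.5 kcal/mol barrier above the minimum at the reactant end of the path, in electronic energy at ωB97M-V/def2-TZVP//B3LYP-D3(BJ)/def2-SVP in the gas phase.

B: Now keep the structures and change the level. What does each one give?

A: One set of structures, the saddle point and the minima on both sides as optimised at B3LYP-D3(BJ)/def2-SVP, gives a barrier in electronic energy above the reactant at its lowest located minimum in the gas phase of 26.5 kcal/mol at B3LYP-D3(BJ)/def2-SVP, 24.7 kcal/mol at B3LYP-D3(BJ)/def2-TZVP, 34.4 kcal/mol at M06-2X/def2-TZVP, 28.7 kcal/mol at PBE0-D3(BJ)/def2-TZVP and 32.5 kcal/mol at ωB97M-V/def2-TZVP.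

B: Measure them against the level that made the geometries. What about the larger basis on that same method?

A: Going from B3LYP-D3(BJ)/def2-SVP to B3LYP-D3(BJ)/def2-TZVP//B3LYP-D3(BJ)/def2-SVP, in electronic energy in the gas phase, lowers the barrier, counted from the reactant at its lowest located minimum, by 1.8 kcal/mol.

B: And the next method?

A: Going from B3LYP-D3(BJ)/def2-SVP to PBE0-D3(BJ)/def2-TZVP//B3LYP-D3(BJ)/def2-SVP, in electronic energy in the gas phase, raises the barrier, counted from the reactant at its lowest located minimum, by 2.2 kcal/mol.

B: The remaining one?

A: Going from B3LYP-D3(BJ)/def2-SVP to M06-2X/def2-TZVP//B3LYP-D3(BJ)/def2-SVP, in electronic energy in the gas phase, raises the barrier, counted from the reactant at its lowest located minimum, by 7.9 kcal/mol.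

B: Where does the step lead?

A: The step has a -8.3 kcal/mol reaction energy between the minima at the two ends of the path, in electronic energy at ωB97M-V/def2-TZVP//B3LYP-D3(BJ)/def2-SVP in the gas phase.

B: And at the geometry's own level?

A: The step shows a -5.6 kcal/mol reaction energy between the minima at the two ends of the path, in electronic energy at B3LYP-D3(BJ)/def2-SVP in the gas phase.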